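I start with the groups that sit on and next to the reacting atoms, and the drawing shows them all: `[CH3:6][OH:8].Cc1ccc(/[CH:3]=[N:4]/C)cc1>>[CH2:6]=[O:8].Cc1ccc([CH2:3][NH:4]C)cc1`. As drawn, from left to right, this step is an uncatalysed transfer of two hydrogens from an alcohol to an imine.

The alcohol is methanol, `[CH3:6][OH:8]`. Its carbon, C6, carries three hydrogens, one of them named H6, and its oxygen, O8, carries the hydroxyl hydrogen H8. Neither atom bears a carbon group of any kind beyond the C6-O8 link itself, which is a single bond as drawn.

The imine is `C/[N:4]=[CH:3]/c1ccc(C)cc1`. Its carbon, C3, bears one hydrogen and a six-membered benzene ring, and that ring has a methyl group on the ring carbon opposite the point where C3 is attached. Its nitrogen, N4, bears one methyl group and has no hydrogen on it. C3 and N4 share a double bond. No atom on either side of the reaction carries a formal charge.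

Six atoms take part in the bond changes: H8, H6, C3, N4, C6 and O8. Two bonds must form and two must break. The carbon of the alcohol hands a hydrogen to the carbon of the imine: H6-C6 breaks and H6-C3 forms. The oxygen of the alcohol hands its hydrogen to the nitrogen of the imine: O8-H8 breaks and H8-N4 forms. C6-O8 rises to a double bond, and C3-N4 drops to a single bond. The benzene ring and the two methyl groups of the imine take no part in these changes as drawn.

What is new on the right is formaldehyde, `[CH2:6]=[O:8]`, with two hydrogens on C6 and a double bond to O8, and the amine `C[NH:4][CH2:3]c1ccc(C)cc1`, with two hydrogens on C3 and a new hydrogen on N4 beside its methyl group.

Both barriers count from the separated molecules, at B3LYP-D3(BJ)/def2-SVP, with geometries and harmonic frequencies of that level, as ideal gases at 298.15 K and 1 atm each; in this class two molecules meet at the saddle point. The Gibbs free energy of activation is the electronic barrier plus the changes in zero-point energy and thermal enthalpy, plus the entropy term, which is minus the temperature times the change in entropy. In electronic energy 21.0 kcal/mol, in free energy 30.8 kcal/mol: this reaction's correction comes to +9.8 kcal/mol. By itself the entropy term is +12.0 kcal/mol: two molecules that moved freely are one unit at the saddle point, and that motion is now vibration. Over 76 counted reactions of the class: a median of +10.6 kcal/mol, +10.0 kcal/mol to +12.3 kcal/mol for four in five; here it lies under that range. A margin of 1.7 kcal/mol around the electronic barrier plus 10.6 kcal/mol took in at least four in five of these reactions: keep it for a further reaction. This reaction's own sum, 31.6 kcal/mol, misses the computed 30.8 kcal/mol by 0.8 kcal/mol: inside the margin; the margin is the longer of that range's two sides from the median, so a reaction beyond the end nearer the median can still lie inside it. On the same geometries the more reliable ωB97M-V/def2-TZVP gives this step an electronic barrier of 31.2 kcal/mol.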